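The groups at the reacting atoms can be read off the labelled structures: `C[N:7]1[C:1](=[O:9])[C:6](=O)[CH:5]=[C:2]1c1c(F)c(F)c(F)c(F)c1F>>C/[N:7]=[C:2](\c1c(F)c(F)c(F)c(F)c1F)[CH:5]=[C:6]=O.[C-:1]#[O+:9]`. The step drawn here, read from left to right, is a loss of carbon monoxide from a pyrrole-2,3-dione to an imidoylketene.

Five atoms make up the ring of the reactant: N7, C1, C6, C5 and C2. N7 bears a methyl group and has no hydrogen, and its two ring bonds run to C1 and C2. C1 is a carbonyl carbon, double-bonded to O9, with N7 and C6 as its two ring neighbours, so the ring holds an amide link at N7-C1. C6 is a second carbonyl carbon, bonded to C1 on one side and to C5 on the other, and its oxygen carries no label. The two carbonyl groups stand on adjacent ring atoms. C5 bears the only hydrogen on the ring, and a double bond joins it to C2. C2 carries a pentafluorophenyl group, a six-membered carbon ring with fluorine on each of its five remaining positions, and this group lies outside the bond changes.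

Two bonds break, N7-C1 and C1-C6, and C1 is the atom common to both. Breaking them opens the ring and frees C1 with O9 as carbon monoxide, drawn with a triple bond and a formal charge on each atom. No bond forms between atoms that were unbonded in the reactant. Three bonds of the remaining skeleton change instead. N7-C2 rises to a double bond, C5-C2 drops to a single bond, and C6-C5 rises to a double bond. The organic product is therefore an open chain. Its new features are an imine nitrogen at N7, still bearing the methyl group, and a ketene unit in which C6 has double bonds to both C5 and its oxygen.

Counted from the reactant at its lowest located minimum; in this class one molecule passes through the saddle point; all at B3LYP-D3(BJ)/def2-SVP, geometries and harmonic frequencies too, as an ideal gas at 298.15 K and 1 atm. The Gibbs free energy of activation is the electronic barrier plus the changes in zero-point energy and thermal enthalpy, plus the entropy term, which is minus the temperature times the change in entropy. A correction of -4.8 kcal/mol leads from 43.7 kcal/mol in electronic energy to 38.9 kcal/mol in free energy. The entropy term alone comes to -2.1 kcal/mol: a single molecule keeps its translation and nearly all its rotation on the way to the saddle point. 176 reactions of the class are counted: their median correction is -4.8 kcal/mol, and four of five run from -5.5 kcal/mol to -4.2 kcal/mol; here it lies inside that range. A margin of 0.7 kcal/mol around the electronic barrier less 4.8 kcal/mol took in at least four in five of these reactions: keep it for a further reaction. Here: 43.7 kcal/mol less 4.8 kcal/mol leaves 38.9 kcal/mol, against 38.9 kcal/mol computed: 0.0 kcal/mol apart, inside the margin.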